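What has to be known before any barrier is worth quoting? The structures come ahead of everything else: `O=c1o[cH:9][cH:6][cH:8][cH:2]1.c1coc([CH:4]=[CH2:7])n1>>O=C1O[C@H:9]2[CH:6]=[CH:8][C@@H:2]1[C@H:4](c1ncco1)[CH2:7]2`. The ring of `O=c1[cH:2][cH:8][cH:6][cH:9]o1` has six atoms as drawn. In it, C2 stands next to the carbonyl carbon and C9 is bonded to the ring oxygen, with C8 and C6 lying between them. In `[CH2:7]=[CH:4]c1ncco1`, C4 carries the oxazole ring, attached through the ring carbon that lies between oxygen and nitrogen, and C7 is a methylene end with no group on it.

Which bonds must change? Two bonds form, C2-C4 and C9-C7. C4-C7, C2-C8 and C6-C9 drop to single bonds and C8-C6 rises to a double bond. In the product, the carbonyl carbon and the ring oxygen remain as a bridge from C2 to C9.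

As drawn, from left to right, this step is a Diels-Alder reaction of a 2-pyrone with an alkene.

The saddle point and the minima on both sides were optimised at B3LYP-D3(BJ)/def2-SVP, and each other level is a single point on those geometries. The level here is B3LYP-D3(BJ)/def2-SVP in the gas phase and the kind of energy electronic energy, save where another is named; a barrier is measured from the separated molecules.

Two questions stay open. What does going to PBE0-D3(BJ)/def2-TZVP do to the barrier, and what does going to ωB97X-D/def2-TZVP do? A careful reader asks for the shifts before the barriers, one level at a time. In electronic energy in the gas phase, the change from B3LYP-D3(BJ)/def2-SVP to PBE0-D3(BJ)/def2-TZVP//B3LYP-D3(BJ)/def2-SVP moves the barrier, counted from the separated molecules, by 0.1 kcal/mol, which counts as about the same. That leaves the other level: in electronic energy in the gas phase, the change from B3LYP-D3(BJ)/def2-SVP to ωB97X-D/def2-TZVP//B3LYP-D3(BJ)/def2-SVP raises the barrier, counted from the separated molecules, by 6.5 kcal/mol.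

How high, then, is the barrier in each case? Keeping the structures of the saddle point and of the minima on both sides as B3LYP-D3(BJ)/def2-SVP gave them, the barrier in electronic energy above the separated molecules in the gas phase is 12.6 kcal/mol at B3LYP-D3(BJ)/def2-SVP, 12.5 kcal/mol at PBE0-D3(BJ)/def2-TZVP and 19.1 kcal/mol at ωB97X-D/def2-TZVP.

A barrier says nothing about the two ends of the step, so what separates the two sides? The calculation has a reaction energy of -23.8 kcal/mol between the separate, relaxed molecules of the two sides, in electronic energy at B3LYP-D3(BJ)/def2-SVP in the gas phase. Beside that stands a reaction energy of -29.2 kcal/mol between the separate, relaxed molecules of the two sides, in electronic energy at PBE0-D3(BJ)/def2-TZVP//B3LYP-D3(BJ)/def2-SVP in the gas phase. The remaining figure is a reaction energy of -26.2 kcal/mol between the separate, relaxed molecules of the two sides, in electronic energy at ωB97X-D/def2-TZVP//B3LYP-D3(BJ)/def2-SVP in the gas phase.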